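What barrier and reaction energy does each level of theory give for the step `CO[C@@H]1[C@@H](C=O)[C@H:7]2[CH:6]=[N:1][C@:8]1(C)[N:2]=[N:3]2>>CO[C@@H]1[C@@H](C=O)[CH:7]=[CH:6][N:1]=[C:8]1C.[N:3]#[N:2]`, on structures optimised at one level?

Two bonds have to break, C8-N2 and N3-C7, and no bond forms between atoms that were apart. In the reactant, N2 and N3 make a two-atom bridge between C8 and C7. A second bridge runs from C7 through C6 and N1 to C8, and a third runs through the carbon bearing the formyl group and the carbon bearing the methoxy group. C8 also carries the methyl group. The double bond N2-N3 rises to a triple bond in the departing `N#N`. In what stays behind, C8-N1 rises to a double bond, C7-C6 rises to a double bond, and C6-N1 drops to a single bond. The product `CO[C@H]1C(C)=NC=C[C@@H]1C=O` keeps a six-membered ring. As drawn, from left to right, this step is a retro-Diels-Alder loss of dinitrogen from the bicyclic adduct of an azine and an alkene.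

The structures of the saddle point and of the minima on both sides were optimised at B3LYP-D3(BJ)/def2-SVP in the gas phase, and every other level here is a single point on them. What barrier does the level of the optimisation give? What is the reaction energy? And what shift does each single-point level bring to the barrier?

Energies are given in electronic energy at B3LYP-D3(BJ)/def2-SVP in the gas phase, unless something else is named, and a barrier is counted from the reactant at its lowest located minimum. The calculation finds a barrier of 5.8 kcal/mol at B3LYP-D3(BJ)/def2-SVP in the gas phase, in electronic energy, above the reactant at its lowest located minimum. The step comes with a -31.2 kcal/mol reaction energy at B3LYP-D3(BJ)/def2-SVP in the gas phase, in electronic energy, between the separate, relaxed molecules of the two sides.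

Now the single points, taken one functional after another and, inside each functional, one basis set after another. The opening single point yields a barrier of 9.1 kcal/mol at M06-2X/6-31G(d)//B3LYP-D3(BJ)/def2-SVP in the gas phase, in electronic energy, above the reactant at its lowest located minimum. For the two sides of the step it yields a -29.9 kcal/mol reaction energy at M06-2X/6-31G(d)//B3LYP-D3(BJ)/def2-SVP in the gas phase, in electronic energy, between the separate, relaxed molecules of the two sides. Going from B3LYP-D3(BJ)/def2-SVP to M06-2X/6-31G(d)//B3LYP-D3(BJ)/def2-SVP, in electronic energy in the gas phase, raises the barrier, counted from the reactant at its lowest located minimum, by 3.3 kcal/mol.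

The next single point keeps this functional and takes another basis set. It puts the step at a barrier of 8.3 kcal/mol at M06-2X/def2-TZVP//B3LYP-D3(BJ)/def2-SVP in the gas phase, in electronic energy, above the reactant at its lowest located minimum. The two sides come out with a -36.1 kcal/mol reaction energy at M06-2X/def2-TZVP//B3LYP-D3(BJ)/def2-SVP in the gas phase, in electronic energy, between the separate, relaxed molecules of the two sides. Going from B3LYP-D3(BJ)/def2-SVP to M06-2X/def2-TZVP//B3LYP-D3(BJ)/def2-SVP, in electronic energy in the gas phase, raises the barrier, counted from the reactant at its lowest located minimum, by 2.5 kcal/mol.

The third single point takes another functional, and its basis set is that of the optimisation. Here the step has a barrier of 9.1 kcal/mol at PBE0-D3(BJ)/def2-SVP//B3LYP-D3(BJ)/def2-SVP in the gas phase, in electronic energy, above the reactant at its lowest located minimum. Its two sides come with a -23.2 kcal/mol reaction energy at PBE0-D3(BJ)/def2-SVP//B3LYP-D3(BJ)/def2-SVP in the gas phase, in electronic energy, between the separate, relaxed molecules of the two sides. Going from B3LYP-D3(BJ)/def2-SVP to PBE0-D3(BJ)/def2-SVP//B3LYP-D3(BJ)/def2-SVP, in electronic energy in the gas phase, raises the barrier, counted from the reactant at its lowest located minimum, by 3.3 kcal/mol.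

The last single point keeps this functional and takes the basis set of the second one. The step then shows a barrier of 8.5 kcal/mol at PBE0-D3(BJ)/def2-TZVP//B3LYP-D3(BJ)/def2-SVP in the gas phase, in electronic energy, above the reactant at its lowest located minimum. Beside it stands a -27.0 kcal/mol reaction energy at PBE0-D3(BJ)/def2-TZVP//B3LYP-D3(BJ)/def2-SVP in the gas phase, in electronic energy, between the separate, relaxed molecules of the two sides. Going from B3LYP-D3(BJ)/def2-SVP to PBE0-D3(BJ)/def2-TZVP//B3LYP-D3(BJ)/def2-SVP, in electronic energy in the gas phase, raises the barrier, counted from the reactant at its lowest located minimum, by 2.7 kcal/mol.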